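In `COC(OC)[N+:6]([CH-:8][C:1](OC)=[CH2:3])=[CH2:2]>>COC(OC)[N:6]1[CH:8]=[C:1](OC)[CH2:3][CH2:2]1`, how much of the new bond exists at the top of the barrier, and how high is that barrier?

The step drawn here, read from left to right, is a 1,5-electrocyclisation of a C-vinyl azomethine ylide.

The left side is an open chain. N6 bears the formal positive charge, the dimethoxymethyl group, a double bond to the methylene carbon C2 and a single bond to C8, which bears the formal negative charge. C8 is joined to C1, and C1 carries a methoxy group and a double bond to the methylene carbon C3. The right side is a five-membered ring made of N6, C8, C1, C3 and C2, with no formal charges.

One bond forms: C2-C3. As drawn, N6-C2 drops to a single bond, C1-C3 drops to a single bond and C8-C1 rises to a double bond. How long is C2-C3 at the saddle point? How far have the other three bonds come? Do the charges on the two carbons that join change on the way there?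

Bond orders are Wiberg bond orders in the IAO basis and charges are IAO charges, at B3LYP-D3(BJ)/def2-SVP. The optimised saddle point has a C2-C3 distance of 2.50 Å at the transition state, against a C2-C3 distance of 1.54 Å at the product end of the path. C2-C3 stands at 29% of its change in bond order at the transition state, with C2-C3 with a bond order of 0.41. In the same structure the calculation has C8-C1 with a bond order of 1.42, N6-C2 with a bond order of 1.31 and C1-C3 with a bond order of 1.40.

Computed charges place -0.35 e on C2 at the reactant end of the path and -0.25 e on C2 at the transition state. At the other end of the new bond they place -0.40 e on C3 at the reactant end of the path and -0.40 e on C3 at the transition state.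

Where between the two ends does this structure lie? The saddle point is early, and the path runs in one stage.

Now the height of the climb. Here the level is ωB97M-V/def2-TZVP//B3LYP-D3(BJ)/def2-SVP in the gas phase, energies are told in free energy (harmonic, 1 atm) and a barrier is measured from the reactant at its lowest located minimum, save where something else is named. Keeping the structures of the saddle point and of the minima on both sides as B3LYP-D3(BJ)/def2-SVP gave them, the barrier in free energy (harmonic, 1 atm) above the reactant at its lowest located minimum in the gas phase is 12.0 kcal/mol at B3LYP-D3(BJ)/def2-SVP, 12.6 kcal/mol at B3LYP/6-31G(d), 11.2 kcal/mol at M06-2X/6-311+G(d,p), 11.9 kcal/mol at PBE0-D3(BJ)/def2-TZVP and 10.4 kcal/mol at ωB97M-V/def2-TZVP.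

Does a continuum of acetonitrile change this picture of the climb? Going from the gas phase to the SMD (solvation model based on density) continuum model of acetonitrile at B3LYP-D3(BJ)/def2-SVP, in electronic energy, moves the barrier, counted from the reactant at its lowest located minimum, by 0.7 kcal/mol: the two values count as about the same.

Where does the step end? It closes with a reaction energy of -44.4 kcal/mol in free energy (harmonic, 1 atm) between the reactant and the product, each at its lowest located minimum at ωB97M-V/def2-TZVP//B3LYP-D3(BJ)/def2-SVP in the gas phase.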